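A: On `c1(c[cH:9][cH:6][c:5](N2CCN(C)CC2)c1C#N)NC(=O)c1nn[nH]n1.[CH3:1]>>[CH:9]1[C@H:6]([C:5](=C(C(NC(=O)c2nn[nH]n2)=C1)C#N)N1CCN(C)CC1)[CH3:1]` the forecaster thought first of a methyl radical adding to a ring carbon.

A: The drawing shows an attack of a small carbon radical on a ring carbon of a six-membered aromatic ring.

B: What kind of transition state did that suggest?

A: The forecaster reasoned that the methyl radical was small and only weakly polar. It expected an early, reactant-like transition state.

B: And the groups on the ring?

A: The forecaster reasoned that addition at C6 would place spin on C9, on C5 and on the amide-bearing carbon. It thought the two nitrogen substituents could offer some lone-pair stabilization. It expected the cyano group to help mainly by polarizing the ring. That should favour attack by a slightly nucleophilic methyl radical.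

B: Did anything pull the other way?

A: The forecaster thought the neighbouring piperazine ring would add a small penalty, and it reasoned that a twist from the adjacent cyano group might reduce the donation. The net effect should be a modest lowering relative to plain benzene.

B: How did it get from there to a free energy?

A: The forecaster reasoned that combining two species into one would carry an entropy penalty. It expected that penalty to come on top of the electronic barrier.

B: And the geometry?

A: The forecaster expected the forming bond C6-C1 to be well stretched at an early transition state.

B: Now the calculation. What is the footing?

A: For everything below, barriers start from the separated molecules, as gas-phase free energy (low modes treated after Grimme, 298 K, 1 atm).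

A: Behind the energies and structures stands OrbMol v2 (a neural network potential). The barrier is that of one initial conformer.

B: How high is the step?

A: The addition has a barrier of 18.0 kcal/mol.

A: The blind guess of 17.0 kcal/mol for the barrier came out 1.0 kcal/mol too low.

B: And the balance between the two sides?

A: The calculation sets a -6.5 kcal/mol reaction energy, between the separated, relaxed molecules of the two sides on the step.

B: What do the ring bonds at C6 look like?

A: The ring shows C6-C9 measuring 1.38 Å at the path's start and C5-C6 at 1.40 Å at the path's start. Next come C6-C9 at 1.40 Å in the transition state and C5-C6 at 1.43 Å at the saddle. Then stand C6-C9 at 1.50 Å in the path's last minimum and C5-C6 at 1.52 Å at the end of the path.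

B: And the new bond in the product?

A: The methyl carbon is bonded there, with C6-C1 of length 1.54 Å at the product end of the path.

B: At the saddle point itself?

A: The optimised structure shows C6-C1 of length 2.21 Å in the transition state.

A: The guess of 2.30 Å for C6-C1 lay 0.09 Å too long. The potential approximates ωB97M-V/def2-TZVPD. The energy of the separated reactants was raised by four tenths of a kcal/mol, to match DFT on steps of this kind.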